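`COC(=O)[C:4]1=[C:7](C)[CH2:5][S@:3](=O)[O:1][CH2:9]1>>COC(=O)[C:4]([C:7](C)=[CH2:5])=[CH2:9].O=[S:3]=[O:1]`

`CCOC(=O)[C:4]1=[C:7](C)[CH2:5][S@@:3](=O)[O:1][CH2:9]1>>CCOC(=O)[C:4]([C:7](C)=[CH2:5])=[CH2:9].O=[S:3]=[O:1]`

As drawn, from left to right, either reaction is a retro-hetero-Diels-Alder loss of sulfur dioxide from a sultine to a diene.

The ring is the same in the methoxycarbonyl member and the ethoxycarbonyl member: six atoms, running C4, C7, C5, S3, O1, C9 and back to C4. C4 and C7 share the ring's double bond, C7 carries a methyl group, and S3 carries a second oxygen outside the ring. The bond changes are the same in both members as well. C5-S3 breaks and C9-O1 breaks, so the ring opens at two places, and no two atoms that were apart in the sultine end up bonded. C5-C7 rises to a double bond, C4-C9 rises to a double bond, and C7-C4 drops to a single bond. O1-S3 rises to a double bond. One product is sulfur dioxide, made of S3 and its two oxygens. The other is the diene, a chain running C5, C7, C4, C9, with the methyl group on C7 and the ester group on C4. That ester group is the one thing that differs: methoxycarbonyl in one member, ethoxycarbonyl in the other. It sits directly on C4, an atom whose bonds change, and the methyl or ethyl end stands beyond its carbonyl carbon and ester oxygen.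

The kind of energy and the level stay the same throughout: electronic energy, at B3LYP-D3(BJ)/def2-SVP; a gap is called only where it is larger than 1.0 kcal/mol; a barrier means, for both members, the height above the reactant at its lowest located minimum; no structure is optimised anew in the solvent model: the geometries are the gas-phase ones. The members are compared by their exo transition states, and the endo ones are left out.

In the gas phase the calculation gives 18.9 kcal/mol for the methoxycarbonyl member and 20.8 kcal/mol for the ethoxycarbonyl member; the gap is 1.9 kcal/mol, and the lower barrier is the methoxycarbonyl member's.

For the methoxycarbonyl member the barrier in a conductor-like polarizable continuum model of toluene is 19.5 kcal/mol, for the ethoxycarbonyl member it is 21.2 kcal/mol; between the two lies a gap of 1.7 kcal/mol, the methoxycarbonyl member being the lower.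

With the change of medium the methoxycarbonyl member's barrier moves by +0.6 kcal/mol and the ethoxycarbonyl member's by +0.4 kcal/mol; the gap between the two, counted as the ethoxycarbonyl member's barrier less the methoxycarbonyl member's, changes from +1.9 kcal/mol to +1.7 kcal/mol, by 0.2 kcal/mol.

Among 289 counted pairs that 249 reactions of the class form, the same change of medium moves a barrier by 0.3 kcal/mol in the median and a pair's gap by 0.2 kcal/mol, sizes without sign; eight of ten gaps move by 0.5 kcal/mol or less; the order that is called in the gas phase, in 148 pairs, stands in the conductor-like model of toluene in 138, is turned round in none and is too close to call in 10; this pair is among those counted.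

For a further pair of this class, what the gap is in the gas phase serves as the estimate in the conductor-like model of toluene, and eight of ten stay within 0.5 kcal/mol of that; the barriers themselves move somewhat further: 0.3 kcal/mol in the median against 0.2 kcal/mol, less than twice as far; the 0.5 kcal/mol comes from the spread of the gaps' moves and says nothing of the error of the continuum model.

Worked on this pair: a move of 0.2 kcal/mol, within the allowance of 0.5 kcal/mol; the pair's order holds: the methoxycarbonyl member has the lower barrier in the gas phase and in the conductor-like model of toluene.

How often such an estimate holds was counted on some computed cases of the class; for further cases it may hold less often.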